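Look at what sits on the reacting atoms in `Fc1ccc([N:7]=[N+:9]=[N-:6])cc1.c1ccc([N:8]=[C:1]=[S:2])cc1>>Fc1ccc(-[n:7]2[n:9][n:6]/[c:1](=[N:8]/c3ccccc3)[s:2]2)cc1`. On the left, N7 carries the aromatic ring with the fluorine on it, N9 stands in the middle of the azide group, and N6 is the bare end of that chain. In the other partner, N8 carries a plain phenyl ring, C1 is bonded to both N8 and S2, and S2 is the bare end. Which bonds are new on the right? Two bonds form, N7-S2 and N6-C1, and the S2-C1 and N7-N9 double bonds drop to single bonds. What do you get? A ring of five atoms, N7, N9, N6, C1 and S2, with the fluorinated aromatic ring on N7 and with N8, bearing its phenyl ring, outside the ring on C1.

The step drawn here, read from left to right, is a 1,3-dipolar cycloaddition of an organic azide to an isothiocyanate. This way round at the carbon-sulfur double bond is one of several ways in which these two partners could add: at either double bond of the isothiocyanate group, and either way round at each; calculation alone does not settle which way such partners take in an experiment.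

Now to the energies. The saddle point of this step and the minima on both sides were optimised at B3LYP-D3(BJ)/def2-SVP, and every other level in this case is a single point on those structures. That leaves you two open questions. How high is the barrier at that level? And what do the other levels give for the same saddle point and for the reaction energy? Take them one at a time.

For what comes next, unless something else is named, an energy here is an electronic energy at B3LYP-D3(BJ)/def2-SVP in the gas phase, and a barrier is counted from the separated molecules. Start with the level of the structures themselves. What does the saddle point cost you there? The step has a barrier in electronic energy above the separated molecules at B3LYP-D3(BJ)/def2-SVP in the gas phase that comes to 29.7 kcal/mol. For the whole step you then have a reaction energy in electronic energy between the separate, relaxed molecules of the two sides at B3LYP-D3(BJ)/def2-SVP in the gas phase that comes to -2.3 kcal/mol.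

Now keep the structures and take the next level, which has the same basis set. What is the barrier there? On the same geometries you get a barrier in electronic energy above the separated molecules at B3LYP/def2-SVP//B3LYP-D3(BJ)/def2-SVP in the gas phase that comes to 36.6 kcal/mol. Set against B3LYP-D3(BJ)/def2-SVP, B3LYP/def2-SVP//B3LYP-D3(BJ)/def2-SVP raises the barrier, counted from the separated molecules, by 6.9 kcal/mol, both in electronic energy in the gas phase. For the two sides you now read a reaction energy in electronic energy between the separate, relaxed molecules of the two sides at B3LYP/def2-SVP//B3LYP-D3(BJ)/def2-SVP in the gas phase that comes to 5.9 kcal/mol.

Same structures again, with a new functional and a new basis set. How high is the saddle point now? On those geometries you get a barrier in electronic energy above the separated molecules at M06-2X/def2-TZVP//B3LYP-D3(BJ)/def2-SVP in the gas phase that comes to 38.6 kcal/mol. Set against B3LYP-D3(BJ)/def2-SVP, M06-2X/def2-TZVP//B3LYP-D3(BJ)/def2-SVP raises the barrier, counted from the separated molecules, by 8.9 kcal/mol, both in electronic energy in the gas phase. For the two sides, finally, you read a reaction energy in electronic energy between the separate, relaxed molecules of the two sides at M06-2X/def2-TZVP//B3LYP-D3(BJ)/def2-SVP in the gas phase that comes to -1.5 kcal/mol.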